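Which bonds change in the step `CCO/[CH:7]=[CH:9]/[CH2:5][O:8][C:3](N(C)C)=[CH2:2]>>CCO[C@@H:7]([CH2:2][C:3](N(C)C)=[O:8])[CH:9]=[CH2:5]`, and how high is its barrier?

In the reactant `[CH2:2]=[C:3]([O:8][CH2:5]/[CH:9]=[CH:7]/OCC)N(C)C`, C3 bears a dimethylamino group and the oxygen O8, and a double bond joins it to the methylene end C2. O8 is bonded on its other side to the methylene carbon C5. C5 is bonded to C9, and a double bond joins C9 to C7. C7 carries the ethoxy group and one hydrogen. Read from one end, the reacting atoms are a chain, C2, C3, O8, C5, C9, C7, with a double bond at either end and the oxygen O8 between them. C2 and C7 are the two ends of that chain, and the reactant has no bond between them.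

The product `[CH2:5]=[CH:9][C@H:7]([CH2:2][C:3](=[O:8])N(C)C)OCC` has C2 bonded to C7, so C2-C7 forms. O8 and C5 stand apart in the product, so O8-C5 breaks. One bond forms and one breaks. At C3, the carbon keeps its dimethylamino group, C3-O8 rises to a double bond and C2-C3 drops to a single bond. C3 and O8 now belong to a dimethylamide group, and C2 is the methylene carbon that links this group to C7. At the other end of the chain, C5-C9 rises to a double bond and C9-C7 drops to a single bond. C9 and C5 are now a vinyl group on C7. C7 carries four different groups in the product: ethoxy, hydrogen, vinyl and the methylene carbon C2. The chain holds two double bonds on each side of the arrow: C2-C3 and C9-C7 in the reactant, C3-O8 and C5-C9 in the product. Reactant and product are isomers, and the bonds of the ethoxy and dimethylamino groups stay as drawn. At the saddle point between them, the reacting atoms form a ring of six atoms, a chair. That leaves the height of the barrier.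

Energies are electronic, at B3LYP-D3(BJ)/def2-SVP; the barrier is counted from the minimum at the reactant end of the path; each number in a solvent rests on single points at the gas-phase geometries and is set against the gas phase; 0.5 kcal/mol or less counts as about the same. The calculation finds for this step a barrier of 19.0 kcal/mol in the gas phase. With the conductor-like model, acetonitrile lowers the barrier by 1.0 kcal/mol; toluene lowers it by 0.5 kcal/mol: the second counts as about the same as in the gas phase. With SMD, acetonitrile lowers the barrier by 0.6 kcal/mol; toluene lowers it by 0.3 kcal/mol: the second counts as about the same as in the gas phase. Which of the two continuum models is used, the conductor-like one or SMD, moves the barrier by no more than 0.5 kcal/mol for either solvent. The charges are IAO charges. The labelled atoms are C2, C3, O8, C5, C9 and C7, the chain of the reactant as drawn: at them C2-C7 forms, O8-C5 breaks, C3-O8 rises to a double bond, C5-C9 rises to a double bond, C2-C3 drops to a single bond and C9-C7 drops to a single bond. Signs aside, the labelled atoms bear 0.26 e more charge at the transition state than at the reactant end of the path. Take 100 steps computed alike whose labelled atoms bear over 0.10 e more charge, signs aside, at the transition state: acetonitrile in the conductor-like model lowers the barrier in 64 of them, leaves it about the same in 20 and raises it in 16; this step is among the 64 with the lower barrier; in SMD acetonitrile lowers this step's barrier.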